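Which bonds change, and between which named atoms, in the step `CC(C)(C)[CH2:5]\[CH:10]=[CH:6]/[CH:9]=[CH:2]\[CH:4]=[CH:8]\Cl>>CC(C)(C)/[CH:5]=[CH:10]/[CH:6]=[CH:9]\[CH:2]=[CH:4]/[CH2:8]Cl`?

A tert-butyl group sits on C5 and a chlorine atom sits on C8, and these two carbons are the atoms that carry H5 in the two drawn structures. As drawn, from left to right, this step is a [1,7]-sigmatropic hydrogen shift.

The reactant is an open chain of seven carbon atoms, in the sequence C5, C10, C6, C9, C2, C4, C8, with no ring anywhere in it. C5 is a methylene carbon: it carries two hydrogens, H5 among them, along with the tert-butyl group, and a single bond joins it to C10. Three double bonds stand along the rest of the chain, C10-C6, C9-C2 and C4-C8. Single bonds, C6-C9 and C2-C4, separate them, so the three form one conjugated triene. C10, C6, C9, C2 and C4 each carry one hydrogen. C8 closes the chain as a vinylic carbon with one hydrogen and the chlorine atom.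

H5-C5 breaks and H5-C8 forms. Each of the six carbon-carbon bonds between C5 and C8 changes its order. C5-C10 rises to a double bond, C6-C9 rises to a double bond and C2-C4 rises to a double bond. C10-C6 drops to a single bond, C9-C2 drops to a single bond and C4-C8 drops to a single bond.

The product is again an open-chain triene. C5 now bears the tert-butyl group, one hydrogen and a double bond, and C8 is a methylene carbon with two hydrogens, the former H5 among them, the chlorine atom and a single bond to the chain.

In this class one molecule passes through the saddle point; level, geometries and harmonic frequencies: B3LYP-D3(BJ)/def2-SVP, gas phase; both barriers count from the reactant at its lowest located minimum. The energy that vibrations keep at absolute zero, the zero-point energy, differs between starting point and saddle point: that difference is added. A correction of -2.8 kcal/mol leads from 21.4 kcal/mol in electronic energy to 18.6 kcal/mol with zero-point energy. In the 333 reactions counted for this class the median correction is -2.6 kcal/mol, four in five from -3.0 kcal/mol to -2.2 kcal/mol. For a further reaction of the class: its electronic barrier less 2.6 kcal/mol, margin 0.4 kcal/mol: enough in at least four of five counted reactions. What the median correction gives here, 18.8 kcal/mol, misses the computed 18.6 kcal/mol by 0.2 kcal/mol: inside the margin.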